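`CO[CH:3]=[C:4]=O.C1C[CH:6]=[CH:9]O1>>CO[C@H:3]1[C:4](=O)[C@@H:6]2CCO[C@H:9]12`

`O=[C:4]=[CH2:3].C1C[CH:6]=[CH:9]O1>>O=[C:4]1[CH2:3][C@H:9]2OCC[C@@H:6]12`

The two reactions shown share their class: either one, taken from left to right as drawn, is a [2+2] cycloaddition of a ketene with an alkene to a cyclobutanone.

The two structures differ at one place: the methoxy member carries a methoxy group on C3 where the hydrogen member carries a hydrogen atom. On the left-hand side of each reaction stand two molecules. One is the ketene, in which C3 is doubly bonded to C4 and C4 is doubly bonded to its oxygen; the remaining two positions on C3 hold the methoxy group and a hydrogen atom in the methoxy member and two hydrogen atoms in the hydrogen member. The other molecule, common to both reactions, is a five-membered ring with one oxygen, a C6-C9 double bond and C9 attached to the ring oxygen. On the right-hand side of each reaction stands one molecule, a cyclobutanone with the ring C3, C4, C6, C9 and with C4 as its carbonyl carbon, fused to the five-membered ring at C6-C9. The new bonds on the right-hand side are C3-C9 and C4-C6. C3-C4 drops to a single bond, and C6-C9 drops to a single bond. The changed group stands on C3 on both sides, on an atom whose bonds change; on the right-hand side, C3 is bonded to C4 and C9.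

A reaction energy is, for both members, the difference between the separate, relaxed molecules of the two sides, left-hand side subtracted from right-hand side; which member has the lower, that is the more negative, reaction energy is said only for differences above 1.0 kcal/mol; the structures of reactants and products were optimised once, in the gas phase, and both media use them; only the medium changes; the reaction energies stay electronic and at B3LYP-D3(BJ)/def2-SVP.

In the gas phase the methoxy member shows a reaction energy of -35.8 kcal/mol, the hydrogen member one of -26.0 kcal/mol; the two differ by 9.8 kcal/mol, with the methoxy member the lower.

The reaction energies in a conductor-like polarizable continuum model of toluene are -36.2 kcal/mol (the methoxy member) and -26.6 kcal/mol (the hydrogen member); the difference comes to 9.6 kcal/mol, and the lower value belongs to the methoxy member.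

The hydrogen member's reaction energy less the methoxy member's equals the energy of an exchange on paper, in which the hydrogen member's reaction runs forwards and the methoxy member's backwards.

The shifts from the gas phase to the conductor-like model of toluene are -0.4 kcal/mol (the methoxy member) and -0.6 kcal/mol (the hydrogen member); the difference between the two changes by 0.2 kcal/mol, from +9.8 kcal/mol to +9.6 kcal/mol.

From 58 reactions of this class 45 pairs were formed and counted: by size, reaction energies shift by 0.8 kcal/mol in the median and differences change by 0.3 kcal/mol; eight in ten differences change by no more than 0.4 kcal/mol; a lower member is named in the gas phase in 39 pairs; in the conductor-like model of toluene that member stays lower in 39, gives way in none, and the call is too close in none; that count includes this pair.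

For one more pair from the class, the difference in the conductor-like model of toluene can be put equal to the one in the gas phase, a rule that is off by 0.4 kcal/mol or less eight times out of ten; in 39 of the 39 ranked pairs the lower member stays the same; for a single reaction energy the median shift is 0.8 kcal/mol, two times the difference's 0.3 kcal/mol or more; the accuracy of the continuum model is not what these counts test.

This pair's own difference changes by 0.2 kcal/mol between the two settings, within the rule's 0.4 kcal/mol; the ranking is the same both times: the methoxy member lies lower in the gas phase and in the conductor-like model of toluene.

How often such an estimate holds was counted on some computed cases of the class; for further cases it may hold less often.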